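Exam question: how high is the barrier of the step below, and how far does that number differ from one level of theory to the next?

In `CO[C:2]1=[N:5][C@@H:4](c2ccc(Br)cc2)[CH2:1]1>>CO[C:2](/[N:5]=[CH:4]/c1ccc(Br)cc1)=[CH2:1]`, a methoxy group sits on C2 and a para-bromophenyl group on C4, and the methylene C1 lies between these two carbons, with N5 on the other side of the four-membered ring. C2 carries the ring's double bond, to N5. C4 bears one hydrogen beside its aryl group. On the right the ring is gone: C1 is a methylene end on C2, and the bromophenyl group stands on C4, now doubly bonded to N5. Reading the two sides against each other, C1-C4 breaks, C1-C2 rises to a double bond, N5-C4 rises to a double bond, and C2-N5 drops to a single bond. The step drawn here, read from left to right, is a four-electron ring opening of a 1-azetine.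

The saddle point of this step and the minima on both sides were optimised at B3LYP-D3(BJ)/def2-SVP in gas phase; every other level here is a single point on those geometries. Two questions stand open. What does a change of level do to the barrier? And how high is the barrier at each level? Barriers are counted from the reactant at its lowest located minimum; unless something else is named they are given in electronic energy, in the gas phase, at B3LYP-D3(BJ)/def2-SVP.

Take the shifts one at a time. Set against B3LYP-D3(BJ)/def2-SVP, B3LYP/def2-SVP//B3LYP-D3(BJ)/def2-SVP moves the barrier, counted from the reactant at its lowest located minimum, by 0.0 kcal/mol, which counts as about the same, both in electronic energy in the gas phase. The other shift comes next. Set against B3LYP-D3(BJ)/def2-SVP, B3LYP-D3(BJ)/def2-TZVP//B3LYP-D3(BJ)/def2-SVP lowers the barrier, counted from the reactant at its lowest located minimum, by 1.1 kcal/mol, both in electronic energy in the gas phase.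

Now the barriers themselves. On the geometries optimised at B3LYP-D3(BJ)/def2-SVP, the saddle point's and those of the minima on both sides, the barrier in electronic energy above the reactant at its lowest located minimum in the gas phase comes to 28.6 kcal/mol at B3LYP-D3(BJ)/def2-SVP, 28.5 kcal/mol at B3LYP/def2-SVP and 27.4 kcal/mol at B3LYP-D3(BJ)/def2-TZVP.

There remain the two ends of the step, the open chain `C=C(/N=C/c1ccc(Br)cc1)OC` set against the ring `COC1=N[C@@H](c2ccc(Br)cc2)C1`. For the step as a whole, the calculation arrives at a reaction energy in electronic energy between the separate, relaxed molecules of the two sides at B3LYP-D3(BJ)/def2-SVP in the gas phase that comes to -6.0 kcal/mol. Next comes a reaction energy in electronic energy between the separate, relaxed molecules of the two sides at B3LYP/def2-SVP//B3LYP-D3(BJ)/def2-SVP in the gas phase that comes to -6.6 kcal/mol. The third value is a reaction energy in electronic energy between the separate, relaxed molecules of the two sides at B3LYP-D3(BJ)/def2-TZVP//B3LYP-D3(BJ)/def2-SVP in the gas phase that comes to -6.5 kcal/mol. Outside that comparison, ωB97M-V/def2-TZVP, which benchmarks usually find more accurate, gives this step a barrier of 33.8 kcal/mol and a reaction energy of +1.1 kcal/mol on the same geometries.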